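A: The problem as it is set. Take the step `C[C@H:9]([CH:5]=O)[NH:4][OH:2]>>[H]/[N:4]=[CH:9]\C.O=[CH:5][OH:2]`. The convention for the answer: unless something else is named, an energy here is an electronic energy at B3LYP-D3/TZVP in the gas phase, and a barrier is counted from the reactant as the data set optimised it on its own. Bond orders and charges are ours, at B3LYP-D3(BJ)/def2-SVP on the geometries of the RGD1 data set; the energies are that set's own, at B3LYP-D3/TZVP; the set assigned the saddle point to this reaction with a trained classifier, and it reports no path followed from it at a DFT level. How high is the barrier, and what is the reaction energy?

B: Begin with the drawn structures. What is bonded to what in the reactant?

A: C9 bears a methyl group, the aldehyde carbon C5 and the nitrogen N4. N4 bears a hydrogen and the hydroxyl oxygen O2. On the product side there are two molecules: an imine that holds N4 and C9, and formic acid that holds C5 and O2.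

B: So which bonds change?

A: C5-O2 forms. C9-C5 breaks, and N4-O2 breaks. C9-N4 rises to a double bond.

B: And the shape of the saddle point?

A: The reacting atoms O2, N4, C9 and C5 form a ring of four atoms.

B: What would one expect for the height from the structures alone?

A: The forecaster reasoned that a ring of four atoms gives poor orbital overlap, and it reasoned that this argues for a high barrier. The forecaster argued that the weakness of the nitrogen-oxygen bond should bring the barrier down again. It thought that the nitrogen lone pair could feed into the growing double bond, so that C9 would never be left bare. The forecaster concluded that the barrier should lie above that of pericyclic steps with wider rings and below a simple homolysis.

B: And the result?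

A: The calculation gives a barrier of 47.5 kcal/mol in electronic energy at B3LYP-D3/TZVP in the gas phase (above the reactant as the data set optimised it on its own). On the barrier: the blind forecast of 44.0 kcal/mol for the barrier in electronic energy at B3LYP-D3/TZVP in the gas phase (above the reactant as the data set optimised it on its own) lies 3.5 kcal/mol under the calculated value.

B: Now the geometry. What did the forecaster picture for the forming bond and for the carbon-carbon bond?

A: The forecaster pictured O2 as having approached C5 with the carbonyl carbon pyramidalising toward it. It expected C9-C5 to be stretched but less advanced than the other breaking bond.

B: What does the saddle point show?

A: The calculation gives 1.74 Å for C5-O2 and 1.77 Å for C9-C5 and 1.93 Å for N4-O2 at the transition state. On the forming bond: the forecast of 1.95 Å for C5-O2 is 0.21 Å longer than the calculated value. On the carbon-carbon bond: the forecast of 2.05 Å for C9-C5 is 0.28 Å longer than the calculated value.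

B: Lengths are one measure. How far has each bond changed in bond order?

A: A word on the measure: charges are IAO charges and bond orders are Wiberg bond orders in the IAO basis, at B3LYP-D3(BJ)/def2-SVP on the data set's geometries. On the two bonds to O2: N4-O2 stands at 52% of its change in bond order at the transition state, and C5-O2 stands at 49% of its change in bond order. In the calculation, N4-O2 and C5-O2 are about equally far along at the transition state. For the carbon-carbon bond, C9-C5 stands at 37% of its change in bond order at the transition state.

B: And the bond that becomes the imine double bond?

A: The calculation gives C9-N4 with a bond order of 1.27.

B: Where does that place the saddle point as a whole?

A: In the calculation, on average the three forming and breaking bonds stand at 46% of their change in bond order, and this is a central transition state. It also gives a synchronicity of 0.90 at the transition state.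

B: That leaves the second quantity asked for. What is the energy balance of the two sides?

A: The calculation gives a reaction energy of -30.3 kcal/mol in electronic energy at B3LYP-D3/TZVP in the gas phase (between the molecules of the two sides, each as the data set optimised it on its own).

B: And the way back, from imine and formic acid?

A: For the back reaction the calculation gives a 77.8 kcal/mol reverse barrier in electronic energy at B3LYP-D3/TZVP in the gas phase (above the separate products, each as the data set optimised it on its own).

The answer: a barrier of 47.5 kcal/mol in electronic energy at B3LYP-D3/TZVP in the gas phase (above the reactant as the data set optimised it on its own); a reaction energy of -30.3 kcal/mol in electronic energy at B3LYP-D3/TZVP in the gas phase (between the molecules of the two sides, each as the data set optimised it on its own).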